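`Cl/[CH:1]=[CH:6]\[CH:5]=[CH2:4].O=C/[CH:9]=[CH:8]/Cl`

You asked: when the group on C1 of the diene goes from chloro to acetoxy, cyano or methoxy, what happens to the barrier, and what else changes along with it?

Let us start with the ring of atoms in which the bonds change. In every member the reacting atoms form a ring of six atoms: C1, C6, C5 and C4 come from the diene, C9 and C8 from its partner. Take the chloro member as the example, `Cl/[CH:1]=[CH:6]\[CH:5]=[CH2:4].O=C/[CH:9]=[CH:8]/Cl>>O=C[C@H:9]1[CH2:4][CH:5]=[CH:6][C@H:1](Cl)[C@@H:8]1Cl`. Two bonds form, C4-C9 and C1-C8, and they tie the two ends of the diene to the two carbons of the partner's double bond. No bond breaks outright. C4-C5 drops to a single bond, C6-C1 drops to a single bond, and C9-C8 drops to a single bond. C5-C6 rises to a double bond. Read the drawn product of this member, `O=C[C@H:9]1[CH2:4][CH:5]=[CH:6][C@H:1](Cl)[C@@H:8]1Cl`, with that in mind: it is a six-membered carbon ring whose one ring double bond lies between C5 and C6.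

Now, what differs from member to member? The partner does not. It is `O=C/[CH:9]=[CH:8]/Cl` throughout, with the aldehyde group on C9 and a chlorine on C8. All the variation lies in the diene: `C=C/C=C\Cl` for chloro, `C=C/C=C\OC(C)=O` for acetoxy, `C=C/C=C\C#N` for cyano and `C=C/C=C\OC` for methoxy. The atom numbers of the reacting carbons are the same in all four, which lets us compare them directly.

Where does the group sit relative to the reacting atoms? Directly on C1, one end of the diene, and C1 is the atom that takes up the new bond C1-C8. In each product, then, the varied group stands on a ring carbon next to the chlorine-bearing C8. The other end of the diene, C4, bears only hydrogens. Walking along the chain from C1 through C6 and C5, you reach C4 after three bonds.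

It helps to sort the members by the atom bound to C1. The acetoxy and methoxy members have an oxygen there. The chloro member has a chlorine. The cyano member has a carbon, the one that is triply bonded to nitrogen. The two oxygen members part ways at the next atom: the acetoxy oxygen is bound to a carbonyl carbon, the methoxy oxygen to a methyl carbon.

That leaves two open questions. How high is the barrier in each member? And which other quantity goes along with it? To speak of heights we need a common scale: the level is ωB97M-V/def2-TZVP//B3LYP-D3(BJ)/def2-SVP in the gas phase and the energies are given in electronic energy, unless something else is named; a barrier is counted from the separated molecules. Each member's transition state is the endo one; the exo paths are not compared here. Set the chloro and acetoxy members next to each other: the barrier in electronic energy above the separated molecules at ωB97M-V/def2-TZVP//B3LYP-D3(BJ)/def2-SVP in the gas phase for the acetoxy member, 22.4 kcal/mol, is lower than that for the chloro member, 25.9 kcal/mol. Now the remaining pair: the barrier in electronic energy above the separated molecules at ωB97M-V/def2-TZVP//B3LYP-D3(BJ)/def2-SVP in the gas phase for the cyano member, 23.5 kcal/mol, and that for the methoxy member, 23.0 kcal/mol, are about the same. Over the whole group the calculation spans a range of 3.5 kcal/mol between the lowest and the highest value of the barrier in electronic energy above the separated molecules at ωB97M-V/def2-TZVP//B3LYP-D3(BJ)/def2-SVP in the gas phase in the series.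

We take the other quantities one at a time, beginning with the reaction energy. In rising order of the reaction energy in electronic energy between the separate, relaxed molecules of the two sides at ωB97M-V/def2-TZVP//B3LYP-D3(BJ)/def2-SVP in the gas phase: the acetoxy member, -45.1 kcal/mol, and the chloro member, -44.9 kcal/mol, about the same; the methoxy member, -42.9 kcal/mol; the cyano member, -41.6 kcal/mol. Does the reaction energy go along with the barrier here? Among the four members, in two of the three pairs that differ in both, the lower barrier in electronic energy above the separated molecules at ωB97M-V/def2-TZVP//B3LYP-D3(BJ)/def2-SVP in the gas phase goes with the higher reaction energy between the separate, relaxed molecules of the two sides, in the other one with the lower: the two do not go one way together; in one further pair the barrier differs though the reaction energy does not.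

Let us turn to the transition state itself. A word on the measures we use from here on: the charges are IAO charges and the bond orders are of Wiberg's kind, in the IAO basis, at B3LYP-D3(BJ)/def2-SVP. Where on the path does the saddle point stand? In the calculation, the transition state is early in all four members. How much of the bond change has happened there? For the chloro diene, the two forming bonds have made 35% of their change in bond order on average at the transition state of the chloro member, and for the acetoxy diene, the two forming bonds have made 37% of their change in bond order on average at the transition state of the acetoxy member. Moving to the second pair, the two forming bonds have made 36% of their change in bond order on average at the transition state of the cyano member, and the two forming bonds have made 38% of their change in bond order on average at the transition state of the methoxy member.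

How evenly do the two new bonds share that change? The synchronicity answers this one. The optimised structures show a synchronicity of 0.81 at the transition state of the chloro member and a synchronicity of 0.88 at the transition state of the acetoxy member. The remaining pair shows a synchronicity of 0.96 at the transition state of the cyano member and a synchronicity of 0.91 at the transition state of the methoxy member. Of the two new bonds in the last-but-one diene we named, the cyano one, C1-C8 and C4-C9 are about equally far along at the transition state of the cyano member.

One quantity remains, and it sits on the very atom that bears the varied group. What charge does C1 carry at the transition state? The computed structures have C1 with a charge of -0.13 e at the transition state of the chloro member and C1 with a charge of 0.07 e at the transition state of the acetoxy member. The other two have C1 with a charge of -0.18 e at the transition state of the cyano member and C1 with a charge of 0.09 e at the transition state of the methoxy member. Does the charge on C1 at the transition state go along with the barrier?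

Among the four members, in three of the four pairs that differ in both, the lower barrier in electronic energy above the separated molecules at ωB97M-V/def2-TZVP//B3LYP-D3(BJ)/def2-SVP in the gas phase goes with the more positive charge on C1 at the transition state, in the other one with the more negative.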